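Start with the groups you can read off this drawing: `CO[C:8]1=[CH:7][C:3](C)(C)[S:9][CH:2]=[CH:1]1>>CO/[C:8]([CH:7]=[C:3](C)C)=[CH:1]/[CH:2]=[S:9]`. C3 carries two methyl groups and has no hydrogen, and its ring neighbours are S9 and C7. C8 carries a methoxy group, and C7, which stands between C3 and C8, carries one hydrogen. C1 and C2 carry one hydrogen each, and S9 has no substituent beyond its two ring bonds, to C2 and to C3.

The step drawn here, read from left to right, is a six-electron ring opening of a 2H-thiopyran, in which the bond from sulfur to the saturated ring carbon breaks, to an open-chain thiocarbonyl compound with a cis middle double bond.

What does the six-membered ring hold as drawn? You find two double bonds, C7-C8 and C1-C2, with the single bond C8-C1 between them. Which bond is lost? S9-C3 breaks. Where do the double bonds stand on the other side of the arrow? S9-C2 rises to a double bond, C3-C7 rises to a double bond, and C8-C1 rises to a double bond, while C7-C8 drops to a single bond and C1-C2 drops to a single bond. What is new in the open chain? At one end, S9 is a terminal thiocarbonyl sulfur bonded to C2 alone; at the other, C3 is an alkene carbon bearing its two methyl groups.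

Measured from the reactant at its lowest located minimum, the two barriers share one level, B3LYP-D3(BJ)/def2-SVP, which also gave geometries and harmonic frequencies; the gas counts as ideal, 1 atm, 298.15 K; in this class one molecule passes through the saddle point. To the electronic barrier are added the changes in zero-point energy and thermal enthalpy and the entropy term, which is minus the temperature times the change in entropy. -1.5 kcal/mol: that is the correction of this step, whose barrier is 18.9 kcal/mol in electronic energy and 17.4 kcal/mol in free energy. One molecule keeps its translation and nearly all its rotation: the entropy term alone comes to -0.3 kcal/mol. The class is counted over 53 steps: their median correction is -1.6 kcal/mol, and four in five of them fall between -2.2 kcal/mol and -1.4 kcal/mol; the step told here lies inside that range. For a further step of the class: its electronic barrier less 1.6 kcal/mol, margin 0.6 kcal/mol: enough in at least four of five counted steps. Here: 17.3 kcal/mol with the median correction, 17.4 kcal/mol by the calculation: 0.1 kcal/mol apart, inside the margin. On the same geometries the more reliable ωB97M-V/def2-TZVP gives this step an electronic barrier of 27.2 kcal/mol.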